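`C[C:5](=[CH2:7])/[C:1](O)=[CH:2]/N.C[CH3:3]`

To the forecaster the two structures looked like a group transfer through a ring of six reacting atoms, C7, C5, C1, C2, C3 and H3. The forecaster reasoned that the hydrogen to be moved sits on an unactivated carbon of the saturated partner, so that its bond to carbon should be strong and should find nothing to help it stretch. It reasoned further that the amino group on C2 and the hydroxyl group on C1 would leave C2 reluctant to accept a new bond to carbon. The forecaster judged that the exchange of bonds should release energy, but it expected the cost of breaking the alkane's bond to hydrogen to decide the barrier. For the geometry the forecaster pictured the hydrogen transfer running in front of the carbon-carbon bond, with C3-H3 expected to be visibly stretched and C2-C3 expected to remain long. The forecaster thought that a release of energy and a heavy distortion of the alkane would pull the saddle point in opposite directions, so it guessed a central transition state.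

The drawn structures fix the bookkeeping. In the names used from here on, partner A is `C[CH3:3]`, which bears C3 and H3, and partner B is `[CH2:7]=[C:5](C)/[C:1](O)=[CH:2]/N`, which bears C1, C2, C5 and C7. C3-H3 breaks, while C7-H3 and C2-C3 form. Within the four-carbon chain, C7-C5 and C2-C1 each drop to a single bond and C1-C5 rises to a double bond, so the product `CCC(N)C(O)=C(C)C` keeps its hydroxyl group on an alkene carbon.

The geometry comes before the energy. In the optimised saddle point the departing hydrogen is found with C3-H3 at 1.60 Å at the transition state, against C3-H3 at 1.10 Å at the reactant end of the path. On this distance, the blind forecast of 1.35 Å for C3-H3 at the transition state is 0.25 Å shorter than the calculated value. The same hydrogen has C7-H3 at 1.25 Å. Between the two carbon atoms that are to be joined, the structure shows C2-C3 at 2.58 Å, and the forecast of 2.20 Å for C2-C3 is 0.38 Å shorter than the calculated value. The saddle point carries a single imaginary frequency of 912i cm-1; C3-H3 makes up 59% of the stretching of the three forming and breaking bonds in the imaginary mode, and C2-C3 makes up 1% of the stretching of the three forming and breaking bonds in the imaginary mode.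

How far each bond has come is read from bond orders, where the charges are IAO charges and the bond orders are of Wiberg's kind, in the IAO basis, at B3LYP-D3(BJ)/def2-SVP. By this count C3-H3 has made 67% of its change in bond order at the transition state and C7-H3 has made 66% of its change in bond order. For the carbon-carbon bond, C2-C3 has made 28% of its change in bond order. On average the three forming and breaking bonds stand at 54% of their change in bond order. As to where the saddle point lies on the path, the blind forecast that the transition state would be central holds: the transition state is central.

The energies remain, and what follows is electronic energy at ωB97M-V/def2-TZVP on geometries from B3LYP-D3(BJ)/def2-SVP in the gas phase wherever nothing else is named, with each barrier counted from the complex of the two partners. The calculation places the product side at a reaction energy of -15.9 kcal/mol in electronic energy between the minima at the two ends of the path at ωB97M-V/def2-TZVP//B3LYP-D3(BJ)/def2-SVP in the gas phase. Two other functionals on the same geometries yield a barrier of 48.9 kcal/mol in electronic energy above the complex of the two partners at B3LYP-D3(BJ)/def2-SVP in the gas phase and a barrier of 55.2 kcal/mol in electronic energy above the complex of the two partners at M06-2X/def2-TZVP//B3LYP-D3(BJ)/def2-SVP in the gas phase. The climb to the saddle point comes out as a barrier of 56.2 kcal/mol in electronic energy above the complex of the two partners at ωB97M-V/def2-TZVP//B3LYP-D3(BJ)/def2-SVP in the gas phase. The blind forecast of 52.0 kcal/mol for the barrier in electronic energy above the complex of the two partners at ωB97M-V/def2-TZVP//B3LYP-D3(BJ)/def2-SVP in the gas phase lies 4.2 kcal/mol under the calculated value.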